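`CCC(=O)[C:3](=[CH2:6])[C:4](C(=O)OC)=[N+:1]=[N-:2]`

Let us begin with what has to be made and what has to give way: the bonds at stake are C6-N2, C3-C4, C6-C3 and C4-N1, and you find all their atoms labelled in this reaction: `CCC(=O)[C:3](=[CH2:6])[C:4](C(=O)OC)=[N+:1]=[N-:2]>>CCC(=O)[C:3]1=[C:4](C(=O)OC)[N:1]=[N:2][CH2:6]1`. What do you see on the left? You see an open chain of five atoms, running C6, C3, C4, N1, N2. C6 is a methylene end, joined to C3 by a double bond. C3 carries the ketone with its ethyl group, and C4 carries the methyl ester. C4 also bears the diazo group, where N1 has a formal plus charge and N2, at the end of the chain, a formal minus charge.

And on the right? The two ends of that chain are now joined, and the product holds a five-membered ring of C3, C4, N1, N2 and C6. Which bond is new? C6-N2 forms, and it closes the ring. Does anything break outright? Nothing does: every pair of atoms bonded on the left is still bonded on the right. Now follow the double bond at C6. C6-C3 drops to a single bond, C3-C4 rises to a double bond, and C4-N1 drops to a single bond. N1-N2 is drawn as a double bond in both structures, and the formal charges on N1 and N2 are absent from the product as drawn. The ketone and the ester stand unchanged on C3 and C4, and C6 keeps its two hydrogens. One molecule goes in and one comes out, and the two structures are isomers. How high is the pass between them?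

Each number in a solvent rests on single points at the gas-phase geometries, in electronic energy at B3LYP-D3(BJ)/def2-SVP, and is set against the gas phase; the barrier is counted from the minimum at the reactant end of the path; up to 0.5 kcal/mol counts as about the same. For this ring closure the calculation finds a barrier of 28.3 kcal/mol in the gas phase. In acetonitrile the conductor-like model lowers the barrier by 0.4 kcal/mol and SMD lowers it by 1.5 kcal/mol: the first counts as about the same as in the gas phase. In toluene the conductor-like model lowers the barrier by 0.3 kcal/mol and SMD lowers it by 1.0 kcal/mol: the first counts as about the same as in the gas phase. Between the two solvents in the conductor-like model the barrier differs by 0.1 kcal/mol, which counts as about the same. The charges are IAO charges. The labelled atoms are the methylene carbon C6, the ketone-bearing carbon C3, the ester-bearing carbon C4 and the two diazo nitrogens N1 and N2; C6-N2 forms, C6-C3 and C4-N1 drop to single bonds and C3-C4 rises to a double bond. Signs aside, the labelled atoms bear 0.23 e less charge at the transition state than at the reactant end of the path. Of every 100 steps computed alike whose labelled atoms bear over 0.10 e less charge, signs aside, at the transition state, acetonitrile in the conductor-like model lowers the barrier in 31, leaves it about the same in 35 and raises it in 34: this step is one of the 35 with about the same barrier; in SMD acetonitrile lowers this step's barrier.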